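`CCC(=O)[C:7]1=[C:1](C(=O)OC)[C@@H:6]2O[C@H:5]1[CH:4]=[CH:9]2`

The reactant is bicyclic. Six carbons form a ring, C1, C7, C5, C4, C9 and C6 in that order, and an oxygen bridges C5 and C6. A propanoyl group sits on C7 and a methyl ester group on C1, and these two substituted carbons share a double bond. The bridgehead carbons C5 and C6 each carry one hydrogen. C4 and C9 share the other double bond of the ring, and each of them carries one hydrogen and no other group.

Written out with labels, the step is `CCC(=O)[C:7]1=[C:1](C(=O)OC)[C@@H:6]2O[C@H:5]1[CH:4]=[CH:9]2>>CCC(=O)[c:7]1[c:1](C(=O)OC)[cH:6]o[cH:5]1.[CH:9]#[CH:4]`. As drawn, from left to right, this step is a retro-Diels-Alder loss of an alkyne from a 7-oxanorbornadiene to a furan. Two bonds break, C6-C9 and C5-C4. C4 and C9 leave as the alkyne `C#C`, and the five-membered ring of `CCC(=O)[c:7]1[cH:5]o[cH:6][c:1]1C(=O)OC` remains, with the propanoyl group still on C7 and the methyl ester group still on C1. Around that ring, C6-C1 gains double-bond character, C7-C5 gains double-bond character, and C1-C7 drops to a single bond.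

How high is the saddle point on the way there? From which minimum is its height counted, and how does the number respond to the level of theory and the medium?

Unless something else is named, an energy here is an electronic energy at ωB97M-V/def2-TZVP on geometries from B3LYP-D3(BJ)/def2-SVP in the gas phase, and a barrier is counted from the reactant at its lowest located minimum. The calculation finds a barrier in electronic energy above the reactant at its lowest located minimum at ωB97M-V/def2-TZVP//B3LYP-D3(BJ)/def2-SVP in the gas phase that comes to 41.6 kcal/mol.

Does the count change if it begins at the end of the path itself, which is a minimum of its own? Starting there, the computed path has a barrier in electronic energy above the minimum at the reactant end of the path at ωB97M-V/def2-TZVP//B3LYP-D3(BJ)/def2-SVP in the gas phase that comes to 41.3 kcal/mol.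

What does the level of theory do to the number? On the geometries optimised at B3LYP-D3(BJ)/def2-SVP, the saddle point's and those of the minima on both sides, the barrier in electronic energy above the reactant at its lowest located minimum in the gas phase comes to 37.5 kcal/mol at B3LYP-D3(BJ)/def2-SVP, 35.9 kcal/mol at B3LYP-D3(BJ)/def2-TZVP, 38.0 kcal/mol at M06-2X/6-311+G(d,p), 42.8 kcal/mol at ωB97X-D/6-311+G(d,p) and 41.6 kcal/mol at ωB97M-V/def2-TZVP. The level of the geometries then serves as the reference for three shifts. First, set against B3LYP-D3(BJ)/def2-SVP, B3LYP-D3(BJ)/def2-TZVP//B3LYP-D3(BJ)/def2-SVP lowers the barrier, counted from the reactant at its lowest located minimum, by 1.6 kcal/mol, both in electronic energy in the gas phase. Next, set against B3LYP-D3(BJ)/def2-SVP, M06-2X/6-311+G(d,p)//B3LYP-D3(BJ)/def2-SVP moves the barrier, counted from the reactant at its lowest located minimum, by 0.5 kcal/mol, which counts as about the same, both in electronic energy in the gas phase. Finally, set against B3LYP-D3(BJ)/def2-SVP, ωB97X-D/6-311+G(d,p)//B3LYP-D3(BJ)/def2-SVP raises the barrier, counted from the reactant at its lowest located minimum, by 5.4 kcal/mol, both in electronic energy in the gas phase.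

The medium comes last, with two solvents, each treated in two continuum models. One model is applied to both solvents: going from the gas phase to a conductor-like polarizable continuum model of acetonitrile at B3LYP-D3(BJ)/def2-SVP, in electronic energy, moves the barrier, counted from the reactant at its lowest located minimum, by 0.0 kcal/mol, which counts as about the same, and going from the gas phase to a conductor-like polarizable continuum model of toluene at B3LYP-D3(BJ)/def2-SVP, in electronic energy, moves the barrier, counted from the reactant at its lowest located minimum, by 0.0 kcal/mol, which counts as about the same. The second model is applied to the same pair: going from the gas phase to the SMD (solvation model based on density) continuum model of acetonitrile at B3LYP-D3(BJ)/def2-SVP, in electronic energy, raises the barrier, counted from the reactant at its lowest located minimum, by 1.4 kcal/mol, and going from the gas phase to the SMD (solvation model based on density) continuum model of toluene at B3LYP-D3(BJ)/def2-SVP, in electronic energy, raises the barrier, counted from the reactant at its lowest located minimum, by 1.7 kcal/mol.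

Where does the step lead? The step has a reaction energy of 13.5 kcal/mol in electronic energy between the minima at the two ends of the path at ωB97M-V/def2-TZVP//B3LYP-D3(BJ)/def2-SVP in the gas phase. The path shows a reaction energy of 10.7 kcal/mol in electronic energy between the minima at the two ends of the path at B3LYP-D3(BJ)/def2-SVP in the gas phase.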